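`O=[N+]([O-])/[CH:4]=[CH:8]/[CH:1]=[CH2:2].CC(=O)/[CH:3]=[CH:6]/C(F)(F)F`

This case turns on one dienophile and four closely related dienes. The dienophile `CC(=O)/[CH:3]=[CH:6]/C(F)(F)F` carries an acetyl group on C3 and a trifluoromethyl group on C6, the two carbons of its double bond. The diene is a butadiene with one group on its end carbon C4 and only hydrogens on the opposite end, C2. In the nitro member the diene is `O=[N+]([O-])/[CH:4]=[CH:8]/[CH:1]=[CH2:2]`, and the whole reaction is drawn as `O=[N+]([O-])/[CH:4]=[CH:8]/[CH:1]=[CH2:2].CC(=O)/[CH:3]=[CH:6]/C(F)(F)F>>CC(=O)[C@H:3]1[CH2:2][CH:1]=[CH:8][C@H:4]([N+](=O)[O-])[C@@H:6]1C(F)(F)F`.

Two bonds form in the same step, C2-C3 and C4-C6, and the reacting atoms form a ring of six atoms at the transition state. As drawn, C3-C6, C2-C1 and C8-C4 each drop to a single bond, while C1-C8 rises to a double bond. In the product `CC(=O)[C@H:3]1[CH2:2][CH:1]=[CH:8][C@H:4]([N+](=O)[O-])[C@@H:6]1C(F)(F)F`, a six-membered ring, the group from the diene's end and the trifluoromethyl group stand on neighbouring ring carbons, C4 and C6. The acetyl group stands on C3, the other neighbour of C6.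

Only the group on C4 varies, and it sits directly on a reacting atom. The members fall into two groups as drawn. In three of them a single halogen atom is bonded to C4: the chloro member has `[CH2:2]=[CH:1]/[CH:8]=[CH:4]/Cl`, the bromo member `[CH2:2]=[CH:1]/[CH:8]=[CH:4]/Br` and the fluoro member `[CH2:2]=[CH:1]/[CH:8]=[CH:4]/F`. In the nitro member, C4 is bonded to a nitrogen that bears a formal positive charge beside a negatively charged oxygen.

From the structures alone, one would expect the differences to come from what the group on C4 does to the diene's donating ability. The forecaster reasoned that the acetyl and trifluoromethyl groups would lower the dienophile's frontier orbitals, and that a diene richer in electron density would react faster. The forecaster thought that each halogen would withdraw by induction but push density back through its lone pairs. Bromine should raise the diene's occupied orbital the most, and chlorine should do so a little less well. The forecaster argued that fluorine would help least of the three, on the mistaken premise that its tight lone pairs would mix poorly with the diene; in fact good overlap with carbon makes fluorine a stronger π donor than chlorine or bromine. The forecaster expected that the nitro group would drain density from the diene, and that this mismatched pairing would have the widest orbital gap. Bromo would then have the lowest barrier, chloro the next, fluoro the third and nitro the highest.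

Unless something else is named, an energy here is an electronic energy at ωB97M-V/def2-TZVP on geometries from B3LYP-D3(BJ)/def2-SVP in the gas phase, and a barrier is counted from the separated molecules. On the barriers themselves, the blind forecast that the barriers would rise in the order the bromo member, the chloro member, the fluoro member and the nitro member does not hold: in rising order of the barrier in electronic energy above the separated molecules at ωB97M-V/def2-TZVP//B3LYP-D3(BJ)/def2-SVP in the gas phase: the fluoro member, 14.7 kcal/mol; the chloro member, 15.9 kcal/mol, and the bromo member, 16.0 kcal/mol, and the nitro member, 16.5 kcal/mol, about the same. Between them lies a range of 1.8 kcal/mol between the lowest and the highest value of the barrier in electronic energy above the separated molecules at ωB97M-V/def2-TZVP//B3LYP-D3(BJ)/def2-SVP in the gas phase in the series. With the functional of the geometries alone comes a range of 1.6 kcal/mol between the lowest and the highest value of the barrier in electronic energy above the separated molecules at B3LYP-D3(BJ)/def2-SVP in the gas phase in the series.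

What of the reaction energies of the four members? The calculation places the nitro case at a reaction energy of -46.1 kcal/mol in electronic energy between the separate, relaxed molecules of the two sides at ωB97M-V/def2-TZVP//B3LYP-D3(BJ)/def2-SVP in the gas phase for the nitro member. The chloro diene comes with a reaction energy of -47.4 kcal/mol in electronic energy between the separate, relaxed molecules of the two sides at ωB97M-V/def2-TZVP//B3LYP-D3(BJ)/def2-SVP in the gas phase for the chloro member. The bromo diene has a reaction energy of -48.1 kcal/mol in electronic energy between the separate, relaxed molecules of the two sides at ωB97M-V/def2-TZVP//B3LYP-D3(BJ)/def2-SVP in the gas phase for the bromo member. For the fluoro diene the figure is a reaction energy of -48.7 kcal/mol in electronic energy between the separate, relaxed molecules of the two sides at ωB97M-V/def2-TZVP//B3LYP-D3(BJ)/def2-SVP in the gas phase for the fluoro member.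

The saddle points come next. Charges are IAO charges and bond orders are Wiberg bond orders in the IAO basis, at B3LYP-D3(BJ)/def2-SVP. Where on the path do they lie? The transition state is early in all four members.

How far apart are the reacting carbons there? In rising order of the length of C2-C3 at the transition state: the bromo member, 2.34 Å, and the chloro member, 2.34 Å, and the nitro member, 2.34 Å, about the same; the fluoro member, 2.39 Å. Within single members, C2-C3 at the transition state of the fluoro member, 2.39 Å, is longer than C4-C6, 2.13 Å. In the nitro case, C4-C6 at the transition state of the nitro member, 2.17 Å, is shorter than C2-C3, 2.34 Å. The two halogen cases that remain read alike: C2-C3 at the transition state of the chloro member, 2.34 Å, is longer than C4-C6, 2.16 Å, and C4-C6 at the transition state of the bromo member, 2.16 Å, is shorter than C2-C3, 2.34 Å.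

The atom that bears the varied group comes next, and the members are the contrast: in rising order of the charge on C4 at the transition state: the bromo member, -0.17 e; the chloro member, -0.11 e; the nitro member, -0.08 e; the fluoro member, 0.19 e. Its bonding partner on the dienophile, C6, carries a charge of -0.15 e on C6 at the transition state of the nitro member, then a charge of -0.16 e on C6 at the transition state of the chloro member and a charge of -0.16 e on C6 at the transition state of the bromo member. The fluoro saddle point has a charge of -0.18 e on C6 at the transition state of the fluoro member.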